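`N#Cc1cccc([C:3](=[CH:8]/[CH:2]=[CH2:5])/[CH:9]=[CH:11]\[CH3:7])c1`

Let us begin at the board with what sits where. A seven-carbon chain runs C5, C2, C8, C3, C9, C11, C7. The middle carbon, C3, carries the benzene ring, and that ring has a cyano group meta to the chain. One end, C5, is a bare methylene, and the other end, C7, is a methyl group that carries H7. We write the step out in full: `N#Cc1cccc([C:3](=[CH:8]/[CH:2]=[CH2:5])/[CH:9]=[CH:11]\[CH3:7])c1>>N#Cc1cccc([C:3](/[CH:8]=[CH:2]\[CH3:5])=[CH:9]/[CH:11]=[CH2:7])c1`.

As drawn, from left to right, this step is a [1,7]-sigmatropic hydrogen shift.

H7 goes from one end of the chain to the other: the H7-C7 bond breaks and the H7-C5 bond forms. Along the chain, C7-C11, C9-C3 and C8-C2 each rise to a double bond, while C11-C9, C3-C8 and C2-C5 each drop to a single bond.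

How hard should this be? The forecaster reasoned that the long chain would coil into a helix that brings C5 and C7 close. The hydrogen should then pass from one face of the triene to the other. The forecaster thought the aryl group would conjugate roughly equally in reactant and product. It judged the cyano group too remote to alter C5 or C7. Some lost conjugation in the helix should add to the barrier, along with a little pressure from the aryl group. The forecaster reasoned that the product would have the same connectivity and substitution as the reactant, and it expected the two sides to lie level in energy.

We need a convention before the first number: unless something else is named, an energy here is an electronic energy at ωB97M-V/def2-TZVP on geometries from B3LYP-D3(BJ)/def2-SVP in the gas phase, and a barrier is counted from the reactant at its lowest located minimum. The calculation gives a barrier in electronic energy above the reactant at its lowest located minimum at ωB97M-V/def2-TZVP//B3LYP-D3(BJ)/def2-SVP in the gas phase that comes to 27.2 kcal/mol.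

The blind forecast of 24.0 kcal/mol for the barrier in electronic energy above the reactant at its lowest located minimum at ωB97M-V/def2-TZVP//B3LYP-D3(BJ)/def2-SVP in the gas phase lies 3.2 kcal/mol under the calculated value.

Now we go through the kinds of energy. Zero-point energy comes in first, and we write a barrier in electronic energy with zero-point energy above the reactant at its lowest located minimum at ωB97M-V/def2-TZVP//B3LYP-D3(BJ)/def2-SVP in the gas phase that comes to 25.0 kcal/mol. For enthalpy we have a barrier in enthalpy above the reactant at its lowest located minimum at ωB97M-V/def2-TZVP//B3LYP-D3(BJ)/def2-SVP in the gas phase that comes to 24.0 kcal/mol. Next comes a barrier in free energy (harmonic, 1 atm) above the reactant at its lowest located minimum at ωB97M-V/def2-TZVP//B3LYP-D3(BJ)/def2-SVP in the gas phase that comes to 26.6 kcal/mol.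

Grimme's treatment of low modes gives each vibration an entropy between that of a harmonic oscillator and that of a free rotor, nearer the rotor the softer the vibration, while zero-point energy and enthalpy stay harmonic. With that treatment we write a barrier in free energy (low modes after Grimme, 1 atm) above the reactant at its lowest located minimum at ωB97M-V/def2-TZVP//B3LYP-D3(BJ)/def2-SVP in the gas phase that comes to 26.2 kcal/mol.

Then there is the standard state. The harmonic treatment gives a barrier in free energy (harmonic, 1 M) above the reactant at its lowest located minimum at ωB97M-V/def2-TZVP//B3LYP-D3(BJ)/def2-SVP in the gas phase that comes to 26.6 kcal/mol. Grimme's treatment gives a barrier in free energy (low modes after Grimme, 1 M) above the reactant at its lowest located minimum at ωB97M-V/def2-TZVP//B3LYP-D3(BJ)/def2-SVP in the gas phase that comes to 26.2 kcal/mol.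

From where do we count? So far every barrier starts at the reactant at its lowest located minimum. The minimum at the reactant end of the path is a starting point of its own, and from there the calculation has a barrier in electronic energy above the minimum at the reactant end of the path at ωB97M-V/def2-TZVP//B3LYP-D3(BJ)/def2-SVP in the gas phase that comes to 23.5 kcal/mol.

Where does the step lead? We get a reaction energy in electronic energy between the minima at the two ends of the path at ωB97M-V/def2-TZVP//B3LYP-D3(BJ)/def2-SVP in the gas phase that comes to -0.1 kcal/mol. We also note a reaction energy in electronic energy between the minima at the two ends of the path at B3LYP-D3(BJ)/def2-SVP in the gas phase that comes to -0.1 kcal/mol. We then write a reaction energy in electronic energy between the separate, relaxed molecules of the two sides at ωB97M-V/def2-TZVP//B3LYP-D3(BJ)/def2-SVP in the gas phase that comes to 0.0 kcal/mol.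

The blind forecast of 0.0 kcal/mol for the reaction energy in electronic energy between the separate, relaxed molecules of the two sides at ωB97M-V/def2-TZVP//B3LYP-D3(BJ)/def2-SVP in the gas phase is exactly the calculated value and counts as a hit.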